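We have two molecules on the board, `CC(C)/[CH:9]=[S+:4]/[O-:1]` and `C[C:2](C)=[CH:5]CC#N`, and we begin with what sits on their reacting atoms. C9 carries an isopropyl group and one hydrogen, and it is doubly bonded to S4, which bears the positive charge. O1 is attached to S4 and bears the negative charge. In the alkene, C2 carries two methyl groups, while C5 carries one hydrogen and the cyanomethyl group. On the right of the arrow we draw `CC(C)[C@@H:9]1[S:4][O:1][C@H:5](CC#N)[C:2]1(C)C`, a five-membered ring that runs C9, S4, O1, C5, C2 and back to C9.

Reading the two sides against each other, C9-C2 forms and O1-C5 forms, which makes two new bonds. C9-S4 drops to a single bond, and C2-C5 drops to a single bond. The step drawn here, read from left to right, is a 1,3-dipolar cycloaddition of a sulfine (a thiocarbonyl oxide) to an alkene.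

The calculation locates the saddle point of this step and the minima on both sides at B3LYP-D3(BJ)/def2-SVP. The shape of that saddle point is endo, with cyanomethyl as the reference group, and there the reacting atoms form a ring of five atoms. Every other level we take up is a single point on those geometries. How high is the saddle point at each of those levels? What does the reaction energy come to, level by level? And how far does each barrier lie from the one at the geometry's own level?

Unless something else is named, an energy here is an electronic energy at B3LYP-D3(BJ)/def2-SVP in the gas phase, and a barrier is counted from the separated molecules.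

We take the levels one functional after another, and within a functional one basis set after another. For the barriers, on the geometries optimised at B3LYP-D3(BJ)/def2-SVP, the saddle point's and those of the minima on both sides, the barrier in electronic energy above the separated molecules in the gas phase comes to 8.4 kcal/mol at B3LYP-D3(BJ)/def2-SVP, 8.5 kcal/mol at PBE0-D3(BJ)/def2-SVP, 17.6 kcal/mol at PBE0-D3(BJ)/def2-TZVP, 20.1 kcal/mol at ωB97M-V/def2-TZVP and 23.3 kcal/mol at ωB97X-D/def2-TZVP.

Now the reaction energies, in the same order of levels. We begin at the geometry's own level, with a reaction energy of -41.4 kcal/mol in electronic energy between the separate, relaxed molecules of the two sides at B3LYP-D3(BJ)/def2-SVP in the gas phase. Next comes a reaction energy of -48.1 kcal/mol in electronic energy between the separate, relaxed molecules of the two sides at PBE0-D3(BJ)/def2-SVP//B3LYP-D3(BJ)/def2-SVP in the gas phase. The third level gives a reaction energy of -31.3 kcal/mol in electronic energy between the separate, relaxed molecules of the two sides at PBE0-D3(BJ)/def2-TZVP//B3LYP-D3(BJ)/def2-SVP in the gas phase. Then we write down a reaction energy of -34.0 kcal/mol in electronic energy between the separate, relaxed molecules of the two sides at ωB97M-V/def2-TZVP//B3LYP-D3(BJ)/def2-SVP in the gas phase. The board closes this row with a reaction energy of -29.6 kcal/mol in electronic energy between the separate, relaxed molecules of the two sides at ωB97X-D/def2-TZVP//B3LYP-D3(BJ)/def2-SVP in the gas phase.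

Now we return to the barriers and set each single point beside the geometry's own level, keeping the same order. Going from B3LYP-D3(BJ)/def2-SVP to PBE0-D3(BJ)/def2-SVP//B3LYP-D3(BJ)/def2-SVP, in electronic energy in the gas phase, moves the barrier, counted from the separated molecules, by 0.1 kcal/mol, which counts as about the same. Next in the order, going from B3LYP-D3(BJ)/def2-SVP to PBE0-D3(BJ)/def2-TZVP//B3LYP-D3(BJ)/def2-SVP, in electronic energy in the gas phase, raises the barrier, counted from the separated molecules, by 9.2 kcal/mol. Then, going from B3LYP-D3(BJ)/def2-SVP to ωB97M-V/def2-TZVP//B3LYP-D3(BJ)/def2-SVP, in electronic energy in the gas phase, raises the barrier, counted from the separated molecules, by 11.7 kcal/mol. For the remaining level, going from B3LYP-D3(BJ)/def2-SVP to ωB97X-D/def2-TZVP//B3LYP-D3(BJ)/def2-SVP, in electronic energy in the gas phase, raises the barrier, counted from the separated molecules, by 14.9 kcal/mol.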